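What can be read off the structures before anything is claimed? In `C/[N:6]=[N+:9](\C)[N-:2]C(=O)C(F)(F)F` and `C/[N:6]=[N+:9](\C)[N-:2]C(=O)OC` three nitrogens stand in a row. N6 bears a methyl group, N9 bears a methyl group and the formal positive charge, and N2 bears the formal negative charge and the group that varies. The partner in both reactions is `[CH:5]#[C:4]c1ncco1`, with an oxazole ring on C4 and a hydrogen on C5. N2-C4 forms and N6-C5 forms, closing a ring of five atoms in the drawn product. The change sits on N2 itself, an atom that gains a bond. One member carries a trifluoroacetyl group there and the other a methoxycarbonyl group.

What should a group on N2 do to the barrier? The forecaster reasoned that the dipole would give electrons from a filled orbital concentrated on N2 into the empty orbital of the alkyne. It expected anything that drains electron density from N2 to slow the reaction. The forecaster reasoned that the trifluoroacetyl group would pull the N2 lone pair onto its carbonyl much more strongly than the methoxycarbonyl group, whose oxygen should soften that pull. The forecaster expected the methoxycarbonyl member to have the lower barrier, and it guessed a size for the gap.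

Energies are given in electronic energy at ωB97M-V/def2-TZVP//B3LYP-D3(BJ)/def2-SVP in the gas phase, unless something else is named, and a barrier is counted from the separated molecules. On the direction of the effect, the blind forecast that the methoxycarbonyl member would have the lower barrier holds: the barrier in electronic energy above the separated molecules at ωB97M-V/def2-TZVP//B3LYP-D3(BJ)/def2-SVP in the gas phase for the trifluoroacetyl member, 12.1 kcal/mol, is higher than that for the methoxycarbonyl member, 10.0 kcal/mol. The blind forecast of 2.0 kcal/mol for the gap by which the methoxycarbonyl member would lie below the other, both barriers taken in electronic energy above the separated molecules at ωB97M-V/def2-TZVP//B3LYP-D3(BJ)/def2-SVP in the gas phase, came out 0.1 kcal/mol too small, which counts as a hit. Going from the trifluoroacetyl member to the methoxycarbonyl member, the barrier in electronic energy above the separated molecules at ωB97M-V/def2-TZVP//B3LYP-D3(BJ)/def2-SVP in the gas phase of the methoxycarbonyl member lies 2.1 kcal/mol below that of the trifluoroacetyl member.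

An energy gap leaves the structures unexamined, and the saddle points have to be looked at next. Bond orders are Wiberg bond orders in the IAO basis, at B3LYP-D3(BJ)/def2-SVP. How long is N2-C4 in each member, given that it reaches the changed nitrogen? N2-C4 at the transition state of the methoxycarbonyl member, 2.43 Å, is longer than that bond at the transition state of the trifluoroacetyl member, 2.37 Å. Does the other new bond differ as well, and how far have the forming bonds come on average? The two members are about the same in the N6-C5 distance and the mean share of their change in bond order that the two forming bonds have made, all at the transition state. Each structure also has its own pair of distances to compare. N2-C4 at the transition state of the trifluoroacetyl member, 2.37 Å, is longer than N6-C5, 1.99 Å, and N6-C5 at the transition state of the methoxycarbonyl member, 1.96 Å, is shorter than N2-C4, 2.43 Å.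

How evenly do the two bonds change? The synchronicity at the transition state of the methoxycarbonyl member, 0.67, is smaller than that at the transition state of the trifluoroacetyl member, 0.76. Where on the path do the saddle points stand? The transition state is early in both members. And where does the step end? The reaction energy in electronic energy between the separate, relaxed molecules of the two sides at ωB97M-V/def2-TZVP//B3LYP-D3(BJ)/def2-SVP in the gas phase for the trifluoroacetyl member, -64.0 kcal/mol, is higher than that for the methoxycarbonyl member, -65.1 kcal/mol. One other pair of barriers needs checking: the barrier in electronic energy above the separated molecules at B3LYP-D3(BJ)/def2-SVP in the gas phase for the methoxycarbonyl member, 3.9 kcal/mol, is lower than that for the trifluoroacetyl member, 5.7 kcal/mol.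

Does the barrier go along with the N2-C4 distance at the transition state?

In this pair the lower barrier in electronic energy above the separated molecules at ωB97M-V/def2-TZVP//B3LYP-D3(BJ)/def2-SVP in the gas phase goes with the longer N2-C4 distance at the transition state.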